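Methyl member: `C[N+:1](=[CH2:3])[N-:6]C(=O)c1ccccc1.C[C:7]#[CH:4]>>C[N:1]1[CH2:3][C:7](C)=[CH:4][N:6]1C(=O)c1ccccc1`. Trifluoromethyl member: `C[N+:1](=[CH2:3])[N-:6]C(=O)c1ccccc1.FC(F)(F)[C:7]#[CH:4]>>C[N:1]1[CH2:3][C:7](C(F)(F)F)=[CH:4][N:6]1C(=O)c1ccccc1`. The two reactions shown share their class: either one, taken from left to right as drawn, is a 1,3-dipolar cycloaddition of an azomethine imine to an alkyne.

The same partner stands on the left-hand side of both reactions: the azomethine imine `C[N+:1](=[CH2:3])[N-:6]C(=O)c1ccccc1`. In it, N1 carries a methyl group and a formal positive charge and is doubly bonded to the methylene carbon C3, while N6 carries a formal negative charge and a benzoyl group. The second molecule on the left-hand side is an alkyne with the triple bond C7-C4: `C[C:7]#[CH:4]` in the methyl member and `FC(F)(F)[C:7]#[CH:4]` in the trifluoromethyl member. C4 bears a hydrogen atom in each. The right-hand side is one molecule, `C[N:1]1[CH2:3][C:7](C)=[CH:4][N:6]1C(=O)c1ccccc1` in the methyl member and `C[N:1]1[CH2:3][C:7](C(F)(F)F)=[CH:4][N:6]1C(=O)c1ccccc1` in the trifluoromethyl member, with a five-membered ring of N1, C3, C7, C4 and N6 and no formal charges. Two bonds form in both reactions: C3-C7 joins the methylene carbon to the substituted alkyne carbon, and N6-C4 joins the negatively charged nitrogen to the alkyne carbon that bears hydrogen. No pair of bonded atoms comes apart. C3-N1 drops to a single bond, and C7-C4, triple on the left-hand side, is a double bond in the ring. The one group that is changed is the substituent on C7: a methyl group in the methyl member, a trifluoromethyl group in the trifluoromethyl member. On each side it is bonded directly to C7, an atom whose bonds change: an alkyne carbon on the left-hand side, a doubly bonded ring carbon on the right-hand side.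

Both reaction energies are defined alike: the difference between the separate, relaxed molecules of the two sides, with the left-hand side subtracted; neither the level nor the medium changes: each number is a reaction energy at B3LYP-D3(BJ)/def2-SVP in the gas phase; structures are not part of the comparison: reactants and products are those of B3LYP-D3(BJ)/def2-SVP, and so are the harmonic frequencies; lower means more negative or less positive, and a lower member is named only where the two differ by more than 1.0 kcal/mol; free energy is meant at 298.15 K, with each molecule as an ideal gas at 1 atm; both reactions join two molecules into one; the entropy lost with the free motion of two molecules enters only the free energy, with a plus sign. The reaction energies in electronic energy are -60.2 kcal/mol (the methyl member) and -67.3 kcal/mol (the trifluoromethyl member); the two differ by 7.1 kcal/mol, with the trifluoromethyl member the lower. The methyl member's reaction energy in free energy amounts to -43.5 kcal/mol, the trifluoromethyl member's to -50.4 kcal/mol; the difference comes to 6.9 kcal/mol, and the lower value belongs to the trifluoromethyl member. Subtracting the methyl member's reaction energy from the trifluoromethyl member's gives the energy of a formal exchange: the trifluoromethyl member's reaction forwards, the methyl member's backwards. From electronic energy to free energy, +16.7 kcal/mol is the shift of the methyl member's reaction energy and +16.9 kcal/mol that of the trifluoromethyl member's; with its sign, the difference is -7.1 kcal/mol before and -6.9 kcal/mol after the change, 0.2 kcal/mol apart. Within the class (263 counted pairs from 257 reactions), this change of the kind of energy shifts a reaction energy by 18.0 kcal/mol and the difference within a pair by 0.5 kcal/mol, median sizes; in eight pairs out of ten the difference changes by at most 1.0 kcal/mol; 197 pairs can be ranked in electronic energy, and in free energy the ranking is unchanged in 194, reversed in none and lost, as too close, in 3; this pair is one of the pairs counted for the class. For one more pair from the class, take the difference in free energy to be its value in electronic energy: within 1.0 kcal/mol of that value eight times out of ten; the ranking is kept in 194 of 197 ranked pairs; a difference changes by 0.5 kcal/mol in the median, a reaction energy on its own shifts by 18.0 kcal/mol: at least twice as much; agreement between the two settings is counted; the accuracy of the harmonic treatment is a separate matter. This pair: a change of 0.2 kcal/mol in the difference, within the 1.0 kcal/mol that covers eight pairs in ten; in electronic energy as in free energy, the lower reaction energy belongs to the trifluoromethyl member.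

How often such an estimate holds was counted on some computed cases of the class; for further cases it may hold less often.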